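`C=C[N:5]=[N+:4]=[N-:7].CC[C:2](C)=[CH2:8]`

Which bonds have to be made, which have to give way, and between which of the atoms N5, N4, N7, C2 and C8? The reaction as drawn is `C=C[N:5]=[N+:4]=[N-:7].CC[C:2](C)=[CH2:8]>>C=C[N:5]1[N:4]=[N:7][C@:2](C)(CC)[CH2:8]1`. The step drawn here, read from left to right, is a 1,3-dipolar cycloaddition of an azide to an alkene.

What are the two molecules? The azide is `C=C[N:5]=[N+:4]=[N-:7]`: a chain of three nitrogens, N5, N4 and N7, with a vinyl group on N5. N4 carries the formal positive charge and N7 the formal negative charge. The alkene is `[CH2:8]=[C:2](C)CC`. Its double bond joins C8, a terminal methylene, to C2, which bears a methyl group and an ethyl group and has no hydrogen.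

Which new bonds join the two molecules? Two bonds form. N5-C8 is a new bond, so the nitrogen with the vinyl group meets the methylene end of the alkene. N7-C2 is the other new bond, and it joins the terminal nitrogen of the chain to the carbon with the two alkyl groups.

What becomes of the bonds already there? N5-N4 drops to a single bond. C8-C2 drops to a single bond. N4-N7 is drawn double on both sides of the arrow. The reacting atoms are N5, N4, N7, C2 and C8, and at the saddle point they form a ring of five atoms.

What is new in the product? In `C=C[N:5]1[CH2:8][C@@:2](C)(CC)[N:7]=[N:4]1`, a five-membered ring runs through N5, N4, N7, C2 and C8, and the formal charges are gone. N5 keeps its vinyl group and now bears C8. C2 is now a stereocentre, with its methyl and ethyl groups, N7 and C8 around it.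

Gas phase, electronic energies, barriers from the separated molecules; the geometries come from B3LYP-D3(BJ)/def2-SVP.

24.5 kcal/mol at M06-2X/def2-TZVP, 22.0 kcal/mol at ωB97M-V/def2-TZVP: this step's barrier moves by -2.5 kcal/mol between the two. In its class, 443 steps computed alike, the same change comes to -2.4 kcal/mol in the median and to between -2.7 kcal/mol and -1.9 kcal/mol in eight of ten: this step lies inside that span. For a next step of this class computed alike: add the class's median to the barrier at M06-2X/def2-TZVP and allow for 0.5 kcal/mol: so near the sum came to the barrier at ωB97M-V/def2-TZVP in eight of ten or more of these steps. For this step too the sum came within the allowance: 22.1 kcal/mol, 0.1 kcal/mol from its barrier at ωB97M-V/def2-TZVP.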